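If I take one saddle point to other levels of theory, how much does its barrier differ?

Let us begin with the bonds, reading them off the reaction `O=[C:8]=[NH:6].C#[C:5][CH:1](C=C)[NH2:3]>>C#[C:5][C:8](=O)[NH2:6].[H]/[N:3]=[CH:1]/C=C`. C8-C5 and N6-H3 form, while C5-C1 and H3-N3 break. In the same step, C1-N3 rises to a double bond and C8-N6 drops to a single bond. So C5, with its triple bond, leaves C1 for C8, and H3 leaves N3 for N6. At the saddle point the reacting atoms form a ring of six atoms: C8, C5, C1, N3, H3 and N6. That saddle point and the minima on both sides were optimised at B3LYP-D3(BJ)/def2-SVP, and every other level here is a single point on those geometries.

This leaves three questions. How high is the saddle point? What do the other levels give for it? And where do the products stand relative to the reactants at each level?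

Take the height first. What follows is electronic energy at B3LYP-D3(BJ)/def2-SVP in the gas phase wherever nothing else is named, with each barrier counted from the separated molecules. The level of the geometry itself brings a barrier in electronic energy above the separated molecules at B3LYP-D3(BJ)/def2-SVP in the gas phase that comes to 41.3 kcal/mol. Going through the other levels by name, one functional after another, the next is a barrier in electronic energy above the separated molecules at B3LYP/def2-SVP//B3LYP-D3(BJ)/def2-SVP in the gas phase that comes to 47.1 kcal/mol. Two levels with another basis set remain. The first of them shows a barrier in electronic energy above the separated molecules at M06-2X/def2-TZVP//B3LYP-D3(BJ)/def2-SVP in the gas phase that comes to 52.1 kcal/mol. The second yields a barrier in electronic energy above the separated molecules at ωB97M-V/def2-TZVP//B3LYP-D3(BJ)/def2-SVP in the gas phase that comes to 51.8 kcal/mol.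

Now the two ends of the step. The level of the geometry itself has a reaction energy in electronic energy between the separate, relaxed molecules of the two sides at B3LYP-D3(BJ)/def2-SVP in the gas phase that comes to 1.2 kcal/mol. The next level by name has a reaction energy in electronic energy between the separate, relaxed molecules of the two sides at B3LYP/def2-SVP//B3LYP-D3(BJ)/def2-SVP in the gas phase that comes to -0.1 kcal/mol. The remaining two levels bring a reaction energy in electronic energy between the separate, relaxed molecules of the two sides at M06-2X/def2-TZVP//B3LYP-D3(BJ)/def2-SVP in the gas phase that comes to 4.9 kcal/mol and a reaction energy in electronic energy between the separate, relaxed molecules of the two sides at ωB97M-V/def2-TZVP//B3LYP-D3(BJ)/def2-SVP in the gas phase that comes to 3.8 kcal/mol.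

You asked about the barrier, so let us return to it. Which way, and by how much, does each level differ from the level of the geometry? Taking them in the same order, set against B3LYP-D3(BJ)/def2-SVP, B3LYP/def2-SVP//B3LYP-D3(BJ)/def2-SVP raises the barrier, counted from the separated molecules, by 5.8 kcal/mol, both in electronic energy in the gas phase. For the next level, set against B3LYP-D3(BJ)/def2-SVP, M06-2X/def2-TZVP//B3LYP-D3(BJ)/def2-SVP raises the barrier, counted from the separated molecules, by 10.8 kcal/mol, both in electronic energy in the gas phase. Finally, set against B3LYP-D3(BJ)/def2-SVP, ωB97M-V/def2-TZVP//B3LYP-D3(BJ)/def2-SVP raises the barrier, counted from the separated molecules, by 10.6 kcal/mol, both in electronic energy in the gas phase.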